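Notes on one step, for my own later use. The forecaster saw the drawn structures, the bonds that change, the level and the medium, and it saw no number from the calculation: no energy, no length, no bond order and no charge. The step as drawn is `N[C:3](=[O:5])[CH:6](O)[CH3:9]>>N[C:3]1([CH3:9])[O:5][CH:6]1O`.

Reading the two sides, atom by atom. On the left there is an open chain with no ring in it. C3 carries the amino group and a double bond to O5, and its neighbour C6 carries the hydroxyl group and the methyl carbon C9. On the right the methyl carbon C9 is bonded to C3, and O5 is bonded to both C3 and C6, so a three-membered ring of C3, O5 and C6 has closed. The amino group stays on C3 and the hydroxyl group stays on C6. That gives the list of changes for this one step: C9-C3 forms, C6-O5 forms, C6-C9 breaks, and C3-O5 drops to a single bond.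

The forecaster pictured a methyl shift from C6 to C3, with the carbonyl oxygen closing the ring. The forecaster reasoned that a methyl group was a poor migrator. The forecaster thought that the bridging arrangement of C9 between C3 and C6 would be high in energy. The forecaster argued that the conjugation of the carbonyl with the amino group would be destroyed as C3 became tetrahedral. The forecaster judged that the three-membered ring with its two heteroatom substituents would cost energy as well. The forecaster guessed a figure for the barrier from these costs.

The look of the saddle point came from the energy balance. The forecaster reasoned that a step this uphill should have a transition state resembling the product. The forecaster expected C6-C9 to be well on the way to broken. The forecaster expected C6-O5 to be substantially formed, with the ring largely closed. The forecaster guessed a length for each of these two bonds. The forecaster concluded that the transition state would be late.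

Now the calculation, starting with the height of the step. Barriers are counted from the minimum at the reactant end of the path; unless something else is named they are given in electronic energy, in the gas phase, at ωB97M-V/def2-TZVP//B3LYP-D3(BJ)/def2-SVP. For this step the calculation gives a barrier in electronic energy above the minimum at the reactant end of the path at ωB97M-V/def2-TZVP//B3LYP-D3(BJ)/def2-SVP in the gas phase that comes to 91.1 kcal/mol. The blind forecast of 80.0 kcal/mol for the barrier in electronic energy above the minimum at the reactant end of the path at ωB97M-V/def2-TZVP//B3LYP-D3(BJ)/def2-SVP in the gas phase was 11.1 kcal/mol too low. The energy balance of the whole step is a reaction energy of 31.5 kcal/mol in electronic energy between the minima at the two ends of the path at ωB97M-V/def2-TZVP//B3LYP-D3(BJ)/def2-SVP in the gas phase.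

Next come the bonds, beginning with the one that breaks. The computed path has C6-C9 at 1.52 Å at the reactant end of the path, and then C6-C9 at 2.26 Å at the transition state. The forecast of 2.15 Å for C6-C9 was 0.11 Å too short, which counts as a hit.

Then the bond that closes the ring through oxygen. On this bond the calculation shows C6-O5 at 1.41 Å at the product end of the path and C6-O5 at 2.31 Å at the transition state. The forecast of 1.90 Å for C6-O5 was 0.41 Å too short.

The remaining new bond joins the methyl carbon to the former carbonyl carbon. The path has C9-C3 at 1.68 Å, and then C9-C3 at 1.51 Å at the product end of the path.

Lengths done, now the electrons. For what comes next, bond orders are Wiberg bond orders in the IAO basis and charges are IAO charges, at B3LYP-D3(BJ)/def2-SVP. The three forming and breaking bonds carry a bond order of 0.72 for C9-C3 at the transition state, a bond order of 0.25 for C6-O5 and a bond order of 0.18 for C6-C9. Beside them the old carbonyl bond has a bond order of 1.28 for C3-O5.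

The two atoms of the ring bond are worth a look as well. The calculation has C6 with a charge of 0.06 e at the reactant end of the path, and then C6 with a charge of 0.23 e at the transition state. For the oxygen the path has O5 with a charge of -0.50 e at the reactant end of the path, and then O5 with a charge of -0.68 e at the transition state.

How far has each bond come? C9-C3 has made 71% of its change in bond order. C6-C9 has made 82% of its change in bond order, while C6-O5 has made 21% of its change in bond order. Along the path C6-O5 lags behind C9-C3, and along the path C6-C9 changes before C6-O5. Along the path the bonds change in one stage. On average the three forming and breaking bonds stand at 58% of their change in bond order at the transition state. The blind forecast that the transition state would be late does not hold: this is a central transition state.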